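`CC(C)(C)[Si:2](C)(C)[CH2:8][C:3]#[N:6]`

Silicon Si2 carries a tert-butyl group and two methyl groups. Its fourth bond goes to the methylene carbon C8, and C8 bears the cyano group made of C3 and N6. The reaction as drawn is `CC(C)(C)[Si:2](C)(C)[CH2:8][C:3]#[N:6]>>CC(C)(C)[Si:2](C)(C)[N:6]=[C:3]=[CH2:8]`.

The step drawn here, read from left to right, is a 1,3 shift of silicon from carbon to nitrogen in alpha-silyl nitriles.

Which bonds change? The Si2-C8 bond breaks and a new Si2-N6 bond forms. On the drawn product, C8-C3 is a double bond and the triple C3-N6 bond of the cyano group has become a double bond.

What should such a shift cost? From the structures one would expect a cyclic saddle point with Si2 bridging C8 and N6. The forecaster reasoned that the pi bond of the cyano group had to be partly broken there, and it expected that cost to shape the barrier.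

Which side should lie lower? The forecaster argued that a silicon-nitrogen bond was stronger than a silicon-carbon bond, which would favour the product. It reasoned that turning the nitrile into a ketenimine would cost energy. It judged that these two effects would nearly cancel and that the step would run slightly uphill.

How high is the saddle point? Unless something else is named, barriers are counted from the reactant at its lowest located minimum and given in electronic energy, in the gas phase, at ωB97M-V/def2-TZVP//B3LYP-D3(BJ)/def2-SVP. The calculation places it at a barrier of 53.2 kcal/mol at ωB97M-V/def2-TZVP//B3LYP-D3(BJ)/def2-SVP in the gas phase, in electronic energy, above the reactant at its lowest located minimum. The blind forecast of 36.0 kcal/mol for the barrier in electronic energy above the reactant at its lowest located minimum at ωB97M-V/def2-TZVP//B3LYP-D3(BJ)/def2-SVP in the gas phase turned out 17.2 kcal/mol too low.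

What happens when the kind of energy changes? Next comes a barrier of 51.8 kcal/mol at ωB97M-V/def2-TZVP//B3LYP-D3(BJ)/def2-SVP in the gas phase, in electronic energy with zero-point energy, above the reactant at its lowest located minimum. Enthalpy brings a barrier of 51.5 kcal/mol at ωB97M-V/def2-TZVP//B3LYP-D3(BJ)/def2-SVP in the gas phase, in enthalpy, above the reactant at its lowest located minimum. The free energy stands at a barrier of 52.8 kcal/mol at ωB97M-V/def2-TZVP//B3LYP-D3(BJ)/def2-SVP in the gas phase, in free energy (harmonic, 1 atm), above the reactant at its lowest located minimum. The treatment of low modes gives a barrier of 52.5 kcal/mol at ωB97M-V/def2-TZVP//B3LYP-D3(BJ)/def2-SVP in the gas phase, in free energy (low modes after Grimme, 1 atm), above the reactant at its lowest located minimum.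

One choice remains for a free energy. The standard state names the reference pressure or concentration at which each species is counted. The other reference gives a barrier of 52.8 kcal/mol at ωB97M-V/def2-TZVP//B3LYP-D3(BJ)/def2-SVP in the gas phase, in free energy (harmonic, 1 M), above the reactant at its lowest located minimum. With the low modes treated as before, it gives a barrier of 52.5 kcal/mol at ωB97M-V/def2-TZVP//B3LYP-D3(BJ)/def2-SVP in the gas phase, in free energy (low modes after Grimme, 1 M), above the reactant at its lowest located minimum.

From where is the climb counted? A second starting point is the end of the path itself. That count yields a barrier of 53.2 kcal/mol at ωB97M-V/def2-TZVP//B3LYP-D3(BJ)/def2-SVP in the gas phase, in electronic energy, above the minimum at the reactant end of the path.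

Where does the step lead? The path ends with a reaction energy of 8.5 kcal/mol at ωB97M-V/def2-TZVP//B3LYP-D3(BJ)/def2-SVP in the gas phase, in electronic energy, between the minima at the two ends of the path. The geometry level gives a reaction energy of 7.0 kcal/mol at B3LYP-D3(BJ)/def2-SVP in the gas phase, in electronic energy, between the minima at the two ends of the path. A separate count shows a reaction energy of 8.4 kcal/mol at ωB97M-V/def2-TZVP//B3LYP-D3(BJ)/def2-SVP in the gas phase, in electronic energy, between the reactant and the product, each at its lowest located minimum. The blind forecast of 3.0 kcal/mol for the reaction energy in electronic energy between the reactant and the product, each at its lowest located minimum at ωB97M-V/def2-TZVP//B3LYP-D3(BJ)/def2-SVP in the gas phase turned out 5.4 kcal/mol too low.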